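Note to self, this step: `C[Si](C)(C)[C:7]#[N+:9][O-:2].N#C[C:3]#[C:8]C#N>>C[Si](C)(C)[c:7]1[n:9][o:2][c:8](C#N)[c:3]1C#N`. The first thought on seeing these structures: the forecaster reasoned that the two cyano groups should pull electron density strongly out of the triple bond. As drawn, from left to right, this step is a 1,3-dipolar cycloaddition of a nitrile oxide to an alkyne. Partner A is `C[Si](C)(C)[C:7]#[N+:9][O-:2]`, which bears O2, C7 and N9, and partner B is `N#C[C:3]#[C:8]C#N`, which bears C3 and C8.

The drawing gives the connections. C7 carries the trimethylsilyl group and is triple-bonded to N9, and N9 carries O2, with the formal plus on N9 and the formal minus on O2. C3 and C8 are joined by the triple bond, and each carries one cyano group. Two bonds form, C7-C3 and O2-C8, and the product is a five-membered ring running C7, N9, O2, C8, C3.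

From there the forecaster reasoned that partner B should be an excellent electrophilic partner. It expected the filled orbital of partner A to meet the empty orbital of partner B, and that meeting should bring the barrier down. Distortion of the linear alkyne should push the barrier back up slightly. It guessed a figure for the electronic barrier from these effects. The forecaster mistook C7 for the larger and more nucleophilic terminus of partner A (in a nitrile oxide the nucleophilic end, with the larger HOMO coefficient, is the oxygen), so it reasoned that C7-C3 should be the shorter and more developed of the two new bonds. The forecaster expected O2-C8 to be the longer one, and it guessed a distance for each. The forecaster assumed an exothermic step with both forming bonds still long at the transition state, and it concluded that the transition state should lie early.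

Now the calculation. The path has a single stage. How high is the climb? Unless the sentence names something else, read every energy as electronic energy at ωB97M-V/def2-TZVP on geometries from B3LYP-D3(BJ)/def2-SVP in the gas phase and every barrier as measured from the separated molecules. The calculation gives a 12.9 kcal/mol barrier above the separated molecules, in electronic energy at ωB97M-V/def2-TZVP//B3LYP-D3(BJ)/def2-SVP in the gas phase. The blind forecast of 10.0 kcal/mol for the barrier in electronic energy above the separated molecules at ωB97M-V/def2-TZVP//B3LYP-D3(BJ)/def2-SVP in the gas phase came out 2.9 kcal/mol too low. The step as a whole comes to a -70.3 kcal/mol reaction energy between the separate, relaxed molecules of the two sides, in electronic energy at ωB97M-V/def2-TZVP//B3LYP-D3(BJ)/def2-SVP in the gas phase.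

Then the geometry of the saddle point. The optimised structure has C7-C3 measuring 2.18 Å at the transition state; the forecast of 2.22 Å for C7-C3 came out 0.04 Å too long, which counts as a hit. The other forming bond comes in with O2-C8 measuring 2.15 Å; the forecast of 2.40 Å for O2-C8 came out 0.25 Å too long. For scale, take C7-C3 measuring 1.44 Å at the product end of the path and O2-C8 measuring 1.34 Å.

Now the electrons; by bond order is meant the Wiberg bond order in the IAO basis, by charge the IAO charge, at B3LYP-D3(BJ)/def2-SVP. The bond order of C7-C3 at the transition state, 0.31, and that of O2-C8, 0.26, are about the same. Inside the partners themselves, the calculation has N9-O2 with a bond order of 1.43 at the transition state, C7-N9 with a bond order of 2.15 and C3-C8 with a bond order of 2.23. On charge, partner A has given up 0.17 e of charge at the transition state, and partner B has taken up 0.17 e of charge at the transition state. For the orbitals of the separate partners, note the HOMO of partner A at -7.0 eV at B3LYP-D3(BJ)/def2-SVP and the LUMO of partner B at -3.3 eV at B3LYP-D3(BJ)/def2-SVP. The gap from the HOMO of partner B to the LUMO of partner A at B3LYP-D3(BJ)/def2-SVP, 9.1 eV, is larger than the gap from the HOMO of partner A to the LUMO of partner B at B3LYP-D3(BJ)/def2-SVP, 3.7 eV.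

How far have the new bonds come? C7-C3 has covered 25% of the way to its product bond order at the transition state, and O2-C8 has covered 22% of the way to its product bond order. The two forming bonds have made 24% of their change in bond order on average. The blind forecast that the transition state would be early holds: the saddle point is early.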